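`C/[CH:2]=[CH:7]/[CH2:9][CH2:3]/[CH:4]=[CH:5]/F`

Two bonds carry this step. C2-C5 forms, and C9-C3 breaks. Beside them, C7-C9 rises to a double bond, C3-C4 rises to a double bond, C2-C7 drops to a single bond and C4-C5 drops to a single bond. The starting chain is `C/[CH:2]=[CH:7]/[CH2:9][CH2:3]/[CH:4]=[CH:5]/F`, and what comes out is `C[C@@H:2]([CH:7]=[CH2:9])[C@H:5](F)[CH:4]=[CH2:3]`. At the saddle point the reacting atoms form a ring of six atoms, in the boat shape.

How high is the barrier, and in which sense of the word? A convention comes ahead of any value: barriers are counted from the reactant at its lowest located minimum; unless something else is named they are given in electronic energy, in the gas phase, at ωB97M-V/def2-TZVP//B3LYP-D3(BJ)/def2-SVP.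

What does the bare electronic energy give? For this saddle point the calculation finds a barrier in electronic energy above the reactant at its lowest located minimum at ωB97M-V/def2-TZVP//B3LYP-D3(BJ)/def2-SVP in the gas phase that comes to 48.5 kcal/mol.

What does zero-point energy do to it? Here going from electronic energy to electronic energy with zero-point energy at B3LYP-D3(BJ)/def2-SVP in the gas phase lowers the barrier, counted from the reactant at its lowest located minimum, by 1.5 kcal/mol.

And the enthalpy? The thermal terms are now included, and going from electronic energy to enthalpy at B3LYP-D3(BJ)/def2-SVP in the gas phase lowers the barrier, counted from the reactant at its lowest located minimum, by 2.0 kcal/mol.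

What of the free energy with every mode taken as harmonic? In that case going from electronic energy to free energy (harmonic, 1 atm) at B3LYP-D3(BJ)/def2-SVP in the gas phase moves the barrier, counted from the reactant at its lowest located minimum, by 0.1 kcal/mol, which counts as about the same.

Does the standard state matter? The standard state of a free energy for dissolved species is a fixed concentration of each species in place of a fixed pressure of gas. For this step, going from electronic energy to free energy (harmonic, 1 M) at B3LYP-D3(BJ)/def2-SVP in the gas phase moves the barrier, counted from the reactant at its lowest located minimum, by 0.1 kcal/mol, which counts as about the same.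

What do other levels give on the same geometries? Side by side, with the saddle point and the minima on both sides kept as optimised at B3LYP-D3(BJ)/def2-SVP, the barrier in electronic energy above the reactant at its lowest located minimum in the gas phase comes to 40.7 kcal/mol at B3LYP-D3(BJ)/def2-SVP, 45.9 kcal/mol at M06-2X/6-311+G(d,p), 46.5 kcal/mol at M06-2X/def2-TZVP and 48.5 kcal/mol at ωB97M-V/def2-TZVP.

How do the two intermediate levels stand against the geometry's own level? With the one basis set, going from B3LYP-D3(BJ)/def2-SVP to M06-2X/6-311+G(d,p)//B3LYP-D3(BJ)/def2-SVP, in electronic energy in the gas phase, raises the barrier, counted from the reactant at its lowest located minimum, by 5.2 kcal/mol. With the other, going from B3LYP-D3(BJ)/def2-SVP to M06-2X/def2-TZVP//B3LYP-D3(BJ)/def2-SVP, in electronic energy in the gas phase, raises the barrier, counted from the reactant at its lowest located minimum, by 5.7 kcal/mol.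

Does a medium around the molecule change the number? For acetonitrile, going from the gas phase to the SMD (solvation model based on density) continuum model of acetonitrile at B3LYP-D3(BJ)/def2-SVP, in electronic energy, moves the barrier, counted from the reactant at its lowest located minimum, by 0.1 kcal/mol, which counts as about the same. For toluene, going from the gas phase to the SMD (solvation model based on density) continuum model of toluene at B3LYP-D3(BJ)/def2-SVP, in electronic energy, moves the barrier, counted from the reactant at its lowest located minimum, by 0.4 kcal/mol, which counts as about the same.

One question is left: what is the free energy once the low modes are treated after Grimme? The computed answer is a barrier in free energy (low modes after Grimme, 1 atm) above the reactant at its lowest located minimum at ωB97M-V/def2-TZVP//B3LYP-D3(BJ)/def2-SVP in the gas phase that comes to 48.1 kcal/mol.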